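The bonds to be made and broken stand by their atom labels in `C/[N+:2]([CH2-:8])=[CH:3]/[C:5](C)=O.COC[C:7]#[C:1]C>>COC[C:7]1=[C:1](C)[C@H:3]([C:5](C)=O)[N:2](C)[CH2:8]1`. As drawn, from left to right, this step is a 1,3-dipolar cycloaddition of an azomethine ylide to an alkyne. Two bonds form, C3-C1 and C8-C7, and none breaks. The ylide is a chain of three atoms: C8 is a methylene end with a formal negative charge, N2 holds the formal positive charge and a methyl group, and C3 is double-bonded to N2. C3 carries one hydrogen and an acetyl group, whose carbonyl carbon is C5. The alkyne has two different ends. Its C1 carries a methyl group, and its C7 carries a methoxymethyl group. The product is a neutral five-membered ring of N2, C3, C1, C7 and C8, with a double bond between C1 and C7, where the alkyne had its triple bond, and a single bond between N2 and C3. C3 is now a stereocentre, bearing hydrogen, the acetyl group, N2 and C1. Electronic energies in the gas phase, barriers from the separated molecules; both levels on geometries from B3LYP-D3(BJ)/def2-SVP. 3.2 kcal/mol at B3LYP-D3(BJ)/def2-SVP, 6.4 kcal/mol at B3LYP-D3(BJ)/def2-TZVP: this step's barrier moves by +3.2 kcal/mol between the two. Its class, 209 steps computed alike, has a median of +2.9 kcal/mol for that change, with eight of ten from +2.3 kcal/mol to +3.4 kcal/mol: this step lies inside that span. Take the barrier at B3LYP-D3(BJ)/def2-SVP of a next step computed alike and add the median of its class; the barrier at B3LYP-D3(BJ)/def2-TZVP should lie within 0.6 kcal/mol of that: no fewer than eight of ten counted steps lay within the allowance. If nothing is added, this step's barrier at B3LYP-D3(BJ)/def2-SVP is 3.2 kcal/mol off the one at B3LYP-D3(BJ)/def2-TZVP; once the median is added the distance is 0.3 kcal/mol (the sum: 6.1 kcal/mol): within the allowance. This step is one of the 209 steps counted.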